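How high is the barrier for this step, and what does its transition state look like: `[CH2:2]=[CH2:7].CC(C)[C:6](C)([C:1]#N)[OH:3]>>N#[C:1][CH2:7][CH3:2].CC(C)[C:6](C)=[O:3]`?

Let us begin where the forecaster began, with nothing but the structures. The forecaster pictured one cyclic group transfer with the cyano carbon as the migrating heavy atom. Now look at the drawing with me, to see what that asks of the atoms. Partner A is `CC(C)[C:6](C)([OH:3])[C:1]#N`, which bears C1, O3, H3 and C6, and partner B is `[CH2:2]=[CH2:7]`, which bears C2 and C7. In partner A, C6 carries a methyl group, an isopropyl group, the hydroxyl oxygen O3 and the cyano carbon C1. The bonds C2-H3 and C7-C1 form, while O3-H3 and C6-C1 break. C6-O3 rises to a double bond, and C7-C2 drops to a single bond. Walk around the reacting atoms and you pass H3, O3, C6, C1, C7 and C2, a ring of six.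

From here the forecaster went on to the energy. It reasoned that moving a carbon around such a ring should be much harder than a hydrogen shift. It argued that C7-C1 would have to form at long range while C6-C1 stretched. The forecaster expected partner B to offer no polarisation that could assist either new bond. The forecaster concluded that all of this would weigh on the barrier.

Next it turned to the position of the transition state. The forecaster judged that gaining a carbon-hydrogen bond and a carbonyl, against losing a carbon-carbon bond and a hydroxyl bond, would leave a moderate driving force. It concluded that the transition state should be central. At that point C7-C1 was expected to be still long. O3-H3 was expected to be stretched, with H3 roughly shared between O3 and C2.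

A drawing gives no numbers, so now we open the calculation. What follows is electronic energy at ωB97M-V/def2-TZVP on geometries from B3LYP-D3(BJ)/def2-SVP in the gas phase wherever nothing else is named, with each barrier counted from the separated molecules. By bond order is meant the Wiberg bond order in the IAO basis, by charge the IAO charge, at B3LYP-D3(BJ)/def2-SVP.

Take the two ends of the step to begin with: the calculation has a -21.1 kcal/mol reaction energy in electronic energy between the separate, relaxed molecules of the two sides at ωB97M-V/def2-TZVP//B3LYP-D3(BJ)/def2-SVP in the gas phase. Then ask what the climb is spent on. Imagine bending each molecule into its transition-state shape and then letting the two interact: the 51.6 kcal/mol of electronic energy to distort partner A, the 19.8 kcal/mol of electronic energy to distort partner B and the electronic interaction energy of -27.1 kcal/mol between them add up to the barrier of 44.3 kcal/mol in electronic energy above the separated molecules at B3LYP-D3(BJ)/def2-SVP in the gas phase. The height we carry forward is a barrier in electronic energy above the separated molecules at ωB97M-V/def2-TZVP//B3LYP-D3(BJ)/def2-SVP in the gas phase that comes to 57.6 kcal/mol. The blind forecast of 43.0 kcal/mol for the barrier in electronic energy above the separated molecules at ωB97M-V/def2-TZVP//B3LYP-D3(BJ)/def2-SVP in the gas phase came out 14.6 kcal/mol too low.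

Now go to the saddle point itself, beginning with the new carbon-carbon contact. At the product end the calculation has a C7-C1 distance of 1.46 Å at the product end of the path, and the optimised saddle structure has a C7-C1 distance of 1.77 Å at the transition state. The forecast of 2.25 Å for C7-C1 came out 0.48 Å too long.

Cross the ring to the hydrogen on oxygen. The reactant end has an O3-H3 distance of 0.97 Å at the reactant end of the path, and the saddle point has an O3-H3 distance of 1.17 Å at the transition state. The forecast of 1.25 Å for O3-H3 came out 0.08 Å too long, which counts as a hit. The rest of the ring shows a C2-H3 distance of 1.35 Å and a C6-C1 distance of 1.79 Å.

What of the charge on the carbon that receives the hydrogen? The reactant end has C2 with a charge of -0.28 e at the reactant end of the path, and the saddle point has C2 with a charge of -0.40 e at the transition state.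

How far has each bond come, then? The two new bonds show C2-H3 with a bond order of 0.40 and C7-C1 with a bond order of 0.65. The two breaking bonds show O3-H3 with a bond order of 0.47 and C6-C1 with a bond order of 0.61. As fractions of the whole journey, C7-C1 has made 62% of its change in bond order, and C2-H3 has made 41% of its change in bond order. On the side of partner A, O3-H3 has made 43% of its change in bond order, and C6-C1 has made 38% of its change in bond order. Along the path the bonds change in one stage, and the four forming and breaking bonds have made 46% of their change in bond order on average at the transition state. The blind forecast that the transition state would be central holds: the saddle point is central.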